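Begin with the drawn structures. The first reactant, `N#[C:2][CH:6]=[CH2:1]`, is an alkene that carries a cyano group on C6, attached through the cyano carbon C2, and a hydrogen H1 on the neighbouring carbon C1. The second reactant, `N=[C:8]=[O:7]`, has a central carbon C8 with a double bond to oxygen O7 on one side and a double bond to nitrogen on the other. The products are `[CH:1]#[CH:6]` and `[H]/N=[C:8](/[OH:7])[C:2]#N`. Comparing the two sides, C6-C2 breaks and C1-H1 breaks, while C2-C8 forms and H1-O7 forms. The alkene gives up both the cyano group and a hydrogen and is drawn as an alkyne in the product, and C8-O7 drops from a double to a single bond. At the transition state the reacting atoms C1, H1, O7, C8, C2 and C6 make a ring of six.

What would one expect from the drawings alone? The forecaster reasoned that two strong bonds on unsaturated carbon have to be given up. It reasoned that the orbitals in a vinylic elimination line up poorly and that there is no strong polar push, so the barrier should be very high. The forecaster pictured the cyano group as a cyanide-like fragment bridging C6 and C8, so C6-C2 should be substantially stretched. The forecaster thought that O7 becomes basic only once C8 has begun to take up C2, and that H1 turns acidic only as positive character builds in the vinyl part. It expected the hydrogen to be partly transferred at the saddle point. The forecaster judged that the stretched carbon-carbon bond would have lost most of its order, and it concluded that C6-C2 would be further along than H1-O7.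

The RGD1 data set reports no path followed from this saddle point at a DFT level; it assigned the saddle point to this reaction with a trained classifier. The saddle point and the energies are the set's: electronic energies at B3LYP-D3/TZVP in the gas phase, each side as the set optimised it, each molecule on its own. Ours, at B3LYP-D3(BJ)/def2-SVP on the set's geometries, are the bond orders (Wiberg, IAO basis) and the IAO charges.

How long are the four bonds in the ring? The optimised saddle point has 1.65 Å for C2-C8 and 1.21 Å for H1-O7 and 1.89 Å for C6-C2 and 1.34 Å for C1-H1 at the transition state. For the breaking carbon-carbon bond, the forecast of 2.10 Å for C6-C2 was 0.21 Å too long. The forecast of 1.35 Å for H1-O7 was 0.14 Å too long, which counts as a hit.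

How far has each bond come? By bond order, C6-C2 has made 55% of its change in bond order, and H1-O7 has made 52% of its change in bond order. On this pair: the blind forecast that C6-C2 would be further along than H1-O7 at the transition state does not hold: C6-C2 and H1-O7 are about equally far along at the transition state. The other breaking bond belongs to the same group: at the transition state, H1-O7, C6-C2 and C1-H1 are about equally far along. For the new carbon-carbon bond, C2-C8 has made 72% of its change in bond order at the transition state. As to where the saddle point stands between the two sides, this is a central transition state.

How high is the climb? The calculation finds a barrier of 98.3 kcal/mol above the separate reactants. Regarding that height, the blind forecast of 92.0 kcal/mol for the barrier was 6.3 kcal/mol too low. Setting the two sides against each other yields a 52.9 kcal/mol reaction energy. The way back has a reverse barrier of 45.5 kcal/mol above the separate products.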